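Which bonds change in `CC(=O)OC[N+:4]([BH-:6](C)C)=[CH2:3]>>CC(=O)OC[N:4]([B:6](C)C)[CH3:3]`, and what do its two sides come to?

The bond to make is H6-C3, and the bond to break is B6-H6; H6 is the atom that changes partner. The step drawn here, read from left to right, is a hydride shift from boron to carbon in the Lewis adduct of a borane and an imine. The step starts from the Lewis adduct of the borane and the imine, and the B-N bond stays; the saddle point and the path are computed here for that adduct alone, in the gas phase.

Start on the reactant side. The molecule is neutral overall, with a formal plus charge on N4 and a formal minus charge on B6. N4 has three neighbours: C3, joined to it by a double bond; B6; and the methylene carbon of an acetoxymethyl group, whose oxygen leads on to an acetyl group. C3 is a methylene end with two hydrogens. B6 has four neighbours: N4, H6 and two methyl groups.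

Now the product side. This molecule carries no formal charges at any atom. C3-N4 drops to a single bond. C3 carries three hydrogens, the former H6 among them, and is a methyl group on N4. B6 has three neighbours, N4 and its two methyl groups, and holds no hydrogen. N4 stands with three single bonds: to C3, to B6 and to the acetoxymethyl group.

The geometries come from B3LYP-D3(BJ)/def2-SVP and stay the same at both levels; all energies are electronic energies in the gas phase; a reaction energy is the difference between the reactant and the product, each at its lowest located minimum. From B3LYP-D3(BJ)/def2-SVP to B3LYP-D3(BJ)/def2-TZVP this step's reaction energy goes from -39.8 kcal/mol to -38.0 kcal/mol; that is a shift of +1.8 kcal/mol. For this class (90 counted steps), the shift has a median of +1.3 kcal/mol, eight of ten from +0.9 kcal/mol to +1.6 kcal/mol; among those counted, this step lies over that span. For a further step of this class, the estimate of the reaction energy at B3LYP-D3(BJ)/def2-TZVP is the value at B3LYP-D3(BJ)/def2-SVP plus 1.3 kcal/mol, allowing 0.4 kcal/mol (how far the span above reaches from its median); it is the shift's spread that the margin measures: how near either level comes to the true value is another matter. For this step the rule yields -39.8 kcal/mol plus 1.3 kcal/mol, that is -38.5 kcal/mol; the value computed at B3LYP-D3(BJ)/def2-TZVP is -38.0 kcal/mol; 0.5 kcal/mol apart, outside the margin.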